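`C[NH:1][CH:6](C)[N:7]=[C:2]=O`

The ring in which the bonds change has four atoms at the saddle point, N1, C2, N7 and C6, and the step they belong to is drawn as `C[NH:1][CH:6](C)[N:7]=[C:2]=O>>C[NH:1][C:2](=O)/[N:7]=[CH:6]/C`. In the reactant, C6 carries a methyl group, a hydrogen and both nitrogens, N1 and N7, while N7 is doubly bonded to C2, which is in turn doubly bonded to oxygen. In the product, C2 carries the oxygen, N1 and N7, and C6 keeps its methyl group and its hydrogen. The new bond N1-C2 forms and C6-N1 breaks. N7-C2 drops to a single bond, and C6-N7 rises to a double bond. N1 thus passes from C6 to C2, taking its methyl group and its hydrogen along.

How high is the barrier to this exchange of partners, what reaction energy goes with it, and how far do these numbers differ from one level to another? The saddle point and the minima on both sides were optimised at B3LYP-D3(BJ)/def2-SVP in the gas phase, and every other level discussed here is a single point on those structures. What follows concerns this one saddle point and sets numbers side by side; it names no level as the right one. The level is B3LYP-D3(BJ)/def2-SVP in the gas phase and the energies are given in electronic energy, unless something else is named; a barrier is counted from the minimum at the reactant end of the path.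

For the step, the calculation finds a barrier of 40.1 kcal/mol in electronic energy above the minimum at the reactant end of the path at B3LYP-D3(BJ)/def2-SVP in the gas phase. That path carries a -7.2 kcal/mol reaction energy in electronic energy between the minima at the two ends of the path at B3LYP-D3(BJ)/def2-SVP in the gas phase.

Leaving the dispersion term out of the energy, with functional and basis set kept, brings us to a barrier of 40.4 kcal/mol in electronic energy above the minimum at the reactant end of the path at B3LYP/def2-SVP//B3LYP-D3(BJ)/def2-SVP in the gas phase. The two ends of the path then stand at a -8.3 kcal/mol reaction energy in electronic energy between the minima at the two ends of the path at B3LYP/def2-SVP//B3LYP-D3(BJ)/def2-SVP in the gas phase. At B3LYP-D3(BJ)/def2-SVP, in electronic energy, the D3(BJ) dispersion term moves the barrier, counted from the minimum at the reactant end of the path, by 0.3 kcal/mol, which counts as about the same.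

The next single point changes both the functional and the basis set. Here the saddle point lies at a barrier of 43.0 kcal/mol in electronic energy above the minimum at the reactant end of the path at M06-2X/def2-TZVP//B3LYP-D3(BJ)/def2-SVP in the gas phase. The two ends of the path stand at a -5.3 kcal/mol reaction energy in electronic energy between the minima at the two ends of the path at M06-2X/def2-TZVP//B3LYP-D3(BJ)/def2-SVP in the gas phase. In electronic energy in the gas phase, the change from B3LYP-D3(BJ)/def2-SVP to M06-2X/def2-TZVP//B3LYP-D3(BJ)/def2-SVP raises the barrier, counted from the minimum at the reactant end of the path, by 2.8 kcal/mol.

One further functional remains, on the basis set of the level just discussed. It places the saddle point at a barrier of 40.3 kcal/mol in electronic energy above the minimum at the reactant end of the path at ωB97M-V/def2-TZVP//B3LYP-D3(BJ)/def2-SVP in the gas phase. For the ends of the path it yields a -6.5 kcal/mol reaction energy in electronic energy between the minima at the two ends of the path at ωB97M-V/def2-TZVP//B3LYP-D3(BJ)/def2-SVP in the gas phase. In electronic energy in the gas phase, the change from B3LYP-D3(BJ)/def2-SVP to ωB97M-V/def2-TZVP//B3LYP-D3(BJ)/def2-SVP moves the barrier, counted from the minimum at the reactant end of the path, by 0.1 kcal/mol, which counts as about the same.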